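Look at what sits around the reacting atoms in `CC(=O)O[C:5](=[CH2:1])[CH2:6][S@@:7](C)=[O:4]>>CC(=O)O[C:5]([CH2:1][O:4][S:7]C)=[CH2:6]`. C5 is the central carbon of the allyl chain, and it carries the acetoxy group through its ester oxygen. C5 is joined by a double bond to the methylene end C1 and by a single bond to the methylene C6. C6 is bonded to S7, and S7 bears a methyl group and the oxygen O4. On the right-hand side of the drawing O4 sits between C1 and S7, and the double bond runs from C5 to C6.

As drawn, from left to right, this step is a [2,3]-sigmatropic rearrangement of an allylic sulfoxide or selenoxide (the Mislow-Evans type).

We write down what has to change. C1-O4 forms and C6-S7 breaks. The drawing also tells us that C5-C6 rises to a double bond and C1-C5 drops to a single bond. S7-O4 drops to a single bond as well. At the transition state the reacting atoms C1, C5, C6, S7 and O4 form a ring of five atoms. When we speak of how far a bond has come, the bond orders are of Wiberg's kind, in the IAO basis and the charges are IAO charges, at B3LYP-D3(BJ)/def2-SVP.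

What should we look for, given only these structures? The forecaster reasoned that the ester oxygen on C5 would make C1 somewhat electron-rich, and took this to help the incoming oxygen, probably wrongly, since O4 is itself the nucleophilic partner. It reasoned that the acetoxy carbonyl should pull some of that density back. The forecaster judged that the substituent would have a modest effect on the barrier, and it expected a cost close to that of an unsubstituted allyl sulfoxide. The forecaster reasoned that sulfur would hold its electrons loosely, so C6-S7 should be weak and stretch a long way at the transition state. C1-O4 should still be long at that point, measured against its final length. The forecaster concluded that C6-S7 would be further along than C1-O4, since a stretched carbon-sulfur bond should lose its bonding faster than a long carbon-oxygen contact should gain its own.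

Now we go to the saddle point itself. The optimised structure has lengths of 2.08 Å for C1-O4 and 2.47 Å for C6-S7 at the transition state. As to the forming bond, the forecast of 2.05 Å for C1-O4 was 0.03 Å too short, which counts as a hit. The forecast of 2.25 Å for C6-S7 was 0.22 Å too short. For scale, the path begins with a C6-S7 distance of 1.89 Å at the reactant end of the path and ends with a C1-O4 distance of 1.42 Å at the product end of the path.

Distance is one yardstick, and bond order is the other. We find a C1-O4 bond order of 0.36 at the transition state next to a C6-S7 bond order of 0.35. C1-O4 has made 36% of its change in bond order, and C6-S7 has made 56% of its change in bond order. The blind forecast that C6-S7 would be further along than C1-O4 at the transition state holds: at the transition state, C6-S7 is further along than C1-O4. On average the two forming and breaking bonds stand at 46% of their change in bond order at the transition state, and the pair shows a synchronicity of 0.77 at the transition state.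

What of the other bonds in the ring? The chain has a C5-C6 bond order of 1.43 at the transition state and a C1-C5 bond order of 1.44, and the sulfur-oxygen link comes in at an S7-O4 bond order of 1.17. Where on the path does all this put us, and in how many stages do we get there? The transition state is central, and the path runs in one stage.

Now the height of the climb, and a word on terms: what follows is free energy (low modes after Grimme, 1 atm) at ωB97M-V/def2-TZVP on geometries from B3LYP-D3(BJ)/def2-SVP in the gas phase, with each barrier counted from the minimum at the reactant end of the path, wherever nothing else is named. Keeping the structures of the saddle point and of the minima on both sides as B3LYP-D3(BJ)/def2-SVP gave them, the barrier in free energy (low modes after Grimme, 1 atm) above the minimum at the reactant end of the path in the gas phase is 13.5 kcal/mol at B3LYP-D3(BJ)/def2-SVP, 15.0 kcal/mol at B3LYP/6-31G(d), 14.8 kcal/mol at B3LYP-D3(BJ)/6-31G(d), 19.7 kcal/mol at B3LYP-D3(BJ)/def2-TZVP and 26.0 kcal/mol at ωB97M-V/def2-TZVP. On the height itself, the blind forecast of 22.0 kcal/mol for the barrier in free energy (low modes after Grimme, 1 atm) above the minimum at the reactant end of the path at ωB97M-V/def2-TZVP//B3LYP-D3(BJ)/def2-SVP in the gas phase was 4.0 kcal/mol too low. The step ends with a reaction energy of 0.6 kcal/mol in free energy (low modes after Grimme, 1 atm) between the minima at the two ends of the path at ωB97M-V/def2-TZVP//B3LYP-D3(BJ)/def2-SVP in the gas phase.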